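For later: `C[CH:5](C)[S:6][S@@:1](c1ccccc1Cl)=[O:2]>>C[C:5](C)=[S:6].Clc1ccccc1[S:1][OH:2]` and `COc1cccc([S@@:1](=[O:2])[S:6][CH:5](C)C)c1>>COc1cccc([S:1][OH:2])c1.C[C:5](C)=[S:6]`.

Each of the two reactions drawn here, read from left to right, is a syn elimination of a thiosulfinate over five centres, giving a thiocarbonyl compound and a sulfenic acid.

The single change between the 2-chlorophenyl member and the 3-methoxyphenyl member is the aryl ring on S1: in the 2-chlorophenyl member a chlorine stands ortho to S1, in the 3-methoxyphenyl member a methoxy group stands meta to it. All the rest of the drawing is shared. Each reactant is a thiosulfinate. S1 bears the aryl ring, O2 by a double bond, and S6. S6 is bonded to C5, the methine carbon of an isopropyl group, and C5 carries H5 and two methyl groups.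

The bond changes are the same in both members. H5-C5 breaks and H5-O2 forms. S6-S1 breaks. C5-S6 rises to a double bond, and S1-O2 drops to a single bond. The reacting atoms H5, C5, S6, S1 and O2 form a ring of five atoms at the transition state. The varied aryl group sits directly on S1, one of the two atoms of the breaking S6-S1 bond.

One product is the thiocarbonyl compound `C[C:5](C)=[S:6]`, common to both. The other is a sulfenic acid that keeps the aryl ring on S1, with O2 now bearing the former H5: `OSc1ccccc1Cl` from the 2-chlorophenyl member and `COc1cccc(SO)c1` from the 3-methoxyphenyl member.

All barriers here come from one level, B3LYP-D3(BJ)/def2-SVP, in the gas phase; a gap is called only where it is larger than 1.0 kcal/mol; either member's barrier starts from the reactant at its lowest located minimum; both kinds of energy are computed on one set of geometries, optimised at B3LYP-D3(BJ)/def2-SVP, with the harmonic frequencies from there; for the free energies every molecule counts as an ideal gas at 1 atm and 298.15 K.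

In electronic energy, the 2-chlorophenyl member has a barrier of 16.4 kcal/mol and the 3-methoxyphenyl member one of 18.1 kcal/mol; the 2-chlorophenyl member's is the lower by 1.7 kcal/mol.

The 2-chlorophenyl member's barrier stands at 12.9 kcal/mol and the 3-methoxyphenyl member's at 14.1 kcal/mol in free energy: the two lie 1.2 kcal/mol apart, and the 2-chlorophenyl member has the lower barrier.

The barriers move by -3.5 kcal/mol for the 2-chlorophenyl member and by -4.0 kcal/mol for the 3-methoxyphenyl member between electronic energy and free energy: the gap (the 3-methoxyphenyl member's barrier less the 2-chlorophenyl member's) goes from +1.7 kcal/mol to +1.2 kcal/mol and so moves by 0.5 kcal/mol.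

Taking the counted pairs of the class together, 87 pairs of 71 reactions, the sizes of the moves have these medians: 3.2 kcal/mol for a barrier, 0.3 kcal/mol for a gap; for eight of ten gaps the move is 0.7 kcal/mol or less; the order that is called in electronic energy, in 39 pairs, stands in free energy in 29, is turned round in none and is too close to call in 10; this pair is one of those counted.

For a further pair of this class, the gap in electronic energy carries over to free energy as it is, within 0.7 kcal/mol in eight cases of ten; a barrier by itself moves by 3.2 kcal/mol in the median, at least twice as far as a gap (0.3 kcal/mol); none of these numbers says how accurate the harmonic treatment is.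

With 0.5 kcal/mol, the move of this pair's gap lies within the allowance of 0.7 kcal/mol; and the order stands: the lower barrier is the 2-chlorophenyl member's in electronic energy and in free energy.

How often such an estimate holds was counted on some computed cases of the class; for further cases it may hold less often.

The def2-SVP basis is too small for the bonds of oxidised sulfur. Outside that comparison, on the same geometries, the more reliable ωB97M-V/def2-TZVP gives electronic barriers of 28.3 kcal/mol for the 2-chlorophenyl member and 30.5 kcal/mol for the 3-methoxyphenyl member.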